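What happens to the bonds when this diazo compound meets this imine, and what barrier belongs to that step?

Let us take the reaction as drawn: `C[CH:5]=[N+:8]=[N-:4].C/[N:7]=[CH:9]/CC(F)(F)F>>C[C@H:5]1[N:8]=[N:4][N:7](C)[C@H:9]1CC(F)(F)F`.

As drawn, from left to right, this step is a 1,3-dipolar cycloaddition of a diazo compound to an imine.

Look at what sits on the reacting atoms. In `C[CH:5]=[N+:8]=[N-:4]`, C5 carries a methyl group and one hydrogen, and a double bond joins it to N8. N8 bears the formal positive charge, and a second double bond joins it to the terminal N4, which bears the formal negative charge. Neither nitrogen carries any substituent of its own. In `C/[N:7]=[CH:9]/CC(F)(F)F`, N7 carries a methyl group, and a double bond joins it to C9. C9 carries one hydrogen and a methylene carbon, and that methylene carbon holds a trifluoromethyl group.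

The diazo compound offers the three-atom chain C5, N8, N4, and the imine offers the two-atom unit C9, N7. Two bonds form, each linking one end of the chain to one end of that unit: C5-C9 joins the two carbons, and N4-N7 joins the terminal nitrogen to the imine nitrogen. C5-N8 drops to a single bond, and C9-N7 drops to a single bond. As drawn, a double bond joins N8 and N4 on both sides of the arrow.

The product, `C[C@H:5]1[N:8]=[N:4][N:7](C)[C@H:9]1CC(F)(F)F`, holds a new ring through C5, N8, N4, N7 and C9, and it carries no formal charges. N7 now bears its methyl group, N4 and C9, and C5 and C9 are each drawn as stereocentres.

B3LYP-D3(BJ)/def2-SVP, gas phase, for energies, geometries and harmonic frequencies alike; in this class two molecules meet at the saddle point, and both barriers count from the separated molecules.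

Vibrations keep half a quantum each even at absolute zero: the zero-point energy; its change on the way to the saddle point goes into the barrier.

In electronic energy 15.0 kcal/mol, with zero-point energy 16.8 kcal/mol: this reaction's correction comes to +1.8 kcal/mol.

Four in five of 54 counted reactions of the class show a correction from +1.2 kcal/mol to +2.1 kcal/mol, median +1.7 kcal/mol.

Among these reactions a correction of +1.7 kcal/mol brought the electronic barrier to the one with zero-point energy, within a margin of 0.5 kcal/mol, in at least four cases in five.

Here: 16.7 kcal/mol by the sum, 16.8 kcal/mol by the calculation: 0.1 kcal/mol apart, inside the margin.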